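On seeing `C[C:4]1(O)CC(O)[CH:7]1[OH:9]` next to `C[CH:4](O)CC(O)[CH:7]=[O:9]`, the forecaster thought of a ring that falls open while a hydrogen changes hands. The drawn structures say what has to happen. The reactant is a four-membered carbon ring. C4 carries a methyl group and a hydroxyl group, and its ring neighbour C7 carries the hydroxyl group made of O9 and H9. On the way to the product O9-H9 breaks, C4-C7 breaks and C4-H9 forms. C7-O9 rises to a double bond, so C7 ends up as the carbon of an aldehyde at the end of an open chain.

The reacting atoms C4, C7, O9 and H9 form a ring of four atoms at the transition state. The forecaster reasoned that a hydrogen transfer through so small a ring would be awkward. It reasoned that the hydrogen would have to sit close over the breaking carbon-carbon bond, and that orbital overlap there would be poor. The forecaster expected this to make the climb costly. Against that, the forecaster argued that opening the small carbon ring should give some energy back as C4-C7 stretches. It thought that the growing carbonyl group at C7 would be helped by the lone pair on O9. The forecaster judged that the groups on C4 would neither help nor hurt the transition state. From these points it guessed a barrier of the size it thought common for one-molecule fragmentations through four centres.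

On the look of the transition state the forecaster weighed two things. It reasoned that a reaction running toward an opened ring and a carbonyl group should not have a late saddle point. It also thought that the costly four-centre geometry would push the saddle point back toward the middle. The forecaster pictured the carbon-carbon bond already stretched, and it pictured the hydrogen roughly midway between oxygen and carbon. Its guess was therefore central.

Now to the computed geometry, starting with the ring bond. The reactant has a C4-C7 distance of 1.57 Å at the reactant end of the path, and the optimised saddle point has a C4-C7 distance of 1.99 Å at the transition state. The forecast of 2.15 Å for C4-C7 is 0.16 Å longer than the calculated value. The travelling hydrogen comes next. It starts from an O9-H9 distance of 0.97 Å at the reactant end of the path, and the saddle point shows an O9-H9 distance of 1.32 Å at the transition state and a C4-H9 distance of 1.63 Å. For the new bond to carbon, the forecast of 1.45 Å for C4-H9 is 0.18 Å shorter than the calculated value.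

How far have the bonds come at that point? A word on terms: by bond order is meant the Wiberg bond order in the IAO basis, by charge the IAO charge, at B3LYP-D3(BJ)/def2-SVP. In the calculation, O9-H9 has made 71% of its change in bond order at the transition state. Beside it, C4-C7 has made 52% of its change in bond order, and C4-H9 has made 15% of its change in bond order. Over the set, the three forming and breaking bonds have made 46% of their change in bond order on average. The blind forecast that the transition state would be central holds: the transition state is central.

What remains is the height of the climb. For the energies, unless something else is named, an energy here is an electronic energy at ωB97M-V/def2-TZVP on geometries from B3LYP-D3(BJ)/def2-SVP in the gas phase, and a barrier is counted from the minimum at the reactant end of the path. The ring opening with its hydrogen shift comes out with a 77.8 kcal/mol barrier in electronic energy above the minimum at the reactant end of the path at ωB97M-V/def2-TZVP//B3LYP-D3(BJ)/def2-SVP in the gas phase. As to that height, the blind forecast of 61.0 kcal/mol for the barrier in electronic energy above the minimum at the reactant end of the path at ωB97M-V/def2-TZVP//B3LYP-D3(BJ)/def2-SVP in the gas phase lies 16.8 kcal/mol under the calculated value.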